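A: Take the reaction as drawn: `N#CC[C@H]1C[C@H:5]2[CH:6]=[CH:8][C@@H:3]1[N:2]=[N:7]2>>N#CC[C@H]1C[CH:5]=[CH:6][CH:8]=[CH:3]1.[N:7]#[N:2]`. C3 carries N2, C5 carries N7, and N2 and N7 are joined by a double bond, an azo bridge across the ring. C3 stands next to the ring carbon with the cyanomethyl group, while C5 stands next to a ring methylene. C5 is bonded to C6, C3 to C8, and C6-C8 is a double bond.

B: Which bonds have to change?

A: C5-N7 and N2-C3 break. N7-N2 rises to a triple bond, C5-C6 rises to a double bond, C3-C8 rises to a double bond, and C8-C6 drops to a single bond. The step drawn here, read from left to right, is a retro-Diels-Alder loss of dinitrogen from the bridged adduct of an azine and an alkene or allene.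

B: What would one expect from those structures?

A: The forecaster reasoned that the bicyclic framework would relax completely as the ring opens to the diene. It reasoned that the triple bond of dinitrogen would form in the same motion that loses the two carbon-nitrogen bonds, and that the step would be strongly downhill. The forecaster thought the double bond C6-C8 would let electrons flow around a cyclic array and so keep the step easy. The forecaster concluded with one figure for the barrier and one for the reaction energy.

B: How high is the climb, then?

A: Unless something else is named, an energy here is an electronic energy at ωB97M-V/def2-TZVP on geometries from B3LYP-D3(BJ)/def2-SVP in the gas phase and a barrier is counted from the reactant at its lowest located minimum. The calculation gives a barrier of 10.0 kcal/mol above the reactant at its lowest located minimum, in electronic energy at ωB97M-V/def2-TZVP//B3LYP-D3(BJ)/def2-SVP in the gas phase. The blind forecast of 22.0 kcal/mol for the barrier in electronic energy above the reactant at its lowest located minimum at ωB97M-V/def2-TZVP//B3LYP-D3(BJ)/def2-SVP in the gas phase was 12.0 kcal/mol too high.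

B: Is there a second place to count from?

A: Yes, the path's own start. Along the path, the climb comes to a barrier of 9.7 kcal/mol above the minimum at the reactant end of the path, in electronic energy at ωB97M-V/def2-TZVP//B3LYP-D3(BJ)/def2-SVP in the gas phase.

B: What about the same geometries at other levels?

A: The barrier in electronic energy above the reactant at its lowest located minimum in the gas phase, always with the saddle point and the minima on both sides as optimised at B3LYP-D3(BJ)/def2-SVP, comes to 6.6 kcal/mol at B3LYP-D3(BJ)/def2-SVP, 9.2 kcal/mol at PBE0-D3(BJ)/def2-TZVP, 11.5 kcal/mol at ωB97X-D/def2-SVP and 10.0 kcal/mol at ωB97M-V/def2-TZVP.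

B: And set against the level of the geometries?

A: Set against B3LYP-D3(BJ)/def2-SVP, PBE0-D3(BJ)/def2-TZVP//B3LYP-D3(BJ)/def2-SVP raises the barrier, counted from the reactant at its lowest located minimum, by 2.6 kcal/mol; both barriers are in electronic energy in the gas phase. Set against B3LYP-D3(BJ)/def2-SVP, ωB97X-D/def2-SVP//B3LYP-D3(BJ)/def2-SVP raises the barrier, counted from the reactant at its lowest located minimum, by 4.9 kcal/mol; both barriers are in electronic energy in the gas phase.

B: Where does the step lead?

A: The path has a -38.3 kcal/mol reaction energy between the minima at the two ends of the path, in electronic energy at B3LYP-D3(BJ)/def2-SVP in the gas phase. It also has a -40.5 kcal/mol reaction energy between the minima at the two ends of the path, in electronic energy at ωB97M-V/def2-TZVP//B3LYP-D3(BJ)/def2-SVP in the gas phase. The step has a -38.8 kcal/mol reaction energy between the separate, relaxed molecules of the two sides, in electronic energy at ωB97M-V/def2-TZVP//B3LYP-D3(BJ)/def2-SVP in the gas phase. The blind forecast of -52.0 kcal/mol for the reaction energy in electronic energy between the separate, relaxed molecules of the two sides at ωB97M-V/def2-TZVP//B3LYP-D3(BJ)/def2-SVP in the gas phase was 13.2 kcal/mol too low.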